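`C/[N:8]=[N+:4](\C)[N-:1]C.CC(=O)[C:6]#[CH:5]`

Start with the drawing in front of you. What sits on the reacting atoms? Each of the three nitrogens N1, N4 and N8 carries a methyl group, and on the alkyne the ketone group stands on C6, while C5 bears only its hydrogen. Partner A is `C/[N:8]=[N+:4](\C)[N-:1]C`, which bears N1, N4 and N8, and partner B is `[CH:5]#[C:6]C(C)=O`, which bears C5 and C6. What has to happen? N8-C5 forms, N1-C6 forms, N8-N4 drops to a single bond, and C5-C6 drops to a double bond. Nothing breaks outright, and the product holds a ring of five atoms.

What would you predict from these structures alone? The forecaster thought the methyl groups would make partner A a good donor. It reasoned that the ketone would pull the frontier orbitals of the two partners together. The alkyne would still have to bend, and that should cost something. Which end should move ahead? The forecaster reasoned that C5 would be the most electrophilic carbon. It expected C6 to be less electrophilic, since it carries the ketone group. The forecaster concluded that N8-C5 should be the shorter distance at the transition state and that N1-C6 should be the longer one. N8-C5 should then be the bond further along.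

Now go to the saddle point, a structure with a single imaginary frequency of 355i cm-1. How long are the two new bonds? The optimised geometry has lengths of 1.88 Å for N8-C5 and 2.81 Å for N1-C6 at the transition state. Take N8-C5 on its own. The forecast of 2.20 Å for N8-C5 was 0.32 Å too long. The forecast of 2.40 Å for N1-C6 was 0.41 Å too short.

You want a second gauge beside the lengths. The charges are IAO charges and the bond orders are of Wiberg's kind, in the IAO basis, at B3LYP-D3(BJ)/def2-SVP. How far has each forming bond come? N8-C5 has covered 39% of the way to its product bond order at the transition state, and N1-C6 has covered 10% of the way to its product bond order. The sequence of the two is next. The blind forecast that N8-C5 would be further along than N1-C6 at the transition state holds: at the transition state, N8-C5 is further along than N1-C6. Where on the path does the structure lie? On average the two forming bonds stand at 24% of their change in bond order at the transition state, and the transition state is early. Which partner gives electrons? Partner A has given up 0.28 e of charge at the transition state, and partner B has taken up 0.28 e of charge at the transition state.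

Now to the energies, which need their frame. Barriers are counted from the separated molecules; unless something else is named they are given in enthalpy, in the gas phase, at ωB97M-V/def2-TZVP//B3LYP-D3(BJ)/def2-SVP. What does it cost to bend each partner into shape? The electronic distortion energy of partner B at B3LYP-D3(BJ)/def2-SVP in the gas phase, 10.8 kcal/mol, is larger than that of partner A, 8.3 kcal/mol. Beside that cost stands an electronic interaction energy of -15.4 kcal/mol between the two distorted partners at the transition state at B3LYP-D3(BJ)/def2-SVP in the gas phase. How high is the climb, then? The calculation gives an 11.8 kcal/mol barrier in enthalpy above the separated molecules at ωB97M-V/def2-TZVP//B3LYP-D3(BJ)/def2-SVP in the gas phase. The blind forecast of 12.0 kcal/mol for the barrier in enthalpy above the separated molecules at ωB97M-V/def2-TZVP//B3LYP-D3(BJ)/def2-SVP in the gas phase was 0.2 kcal/mol too high, which counts as a hit. And where does the step end? It ends at a reaction energy in enthalpy between the separate, relaxed molecules of the two sides at ωB97M-V/def2-TZVP//B3LYP-D3(BJ)/def2-SVP in the gas phase that comes to -55.7 kcal/mol.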